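How high is the barrier for this turn? I start from the drawing.

`[N:4]1([CH2:1]CN(C2CCCCC2)C[CH2:3]1)[C:2](=[O:5])[C@@H:6]1C2(CCN(Cc3ccccc3)CC2)C1`

I see a benzyl group on the nitrogen of a piperidine. That piperidine shares its spiro carbon with a cyclopropane. C6 belongs to the cyclopropane and carries the carbonyl carbon C2. C2 holds O5 and also binds N4 of a piperazine. C1 and C3 are the ring methylenes attached to N4. The far nitrogen of the piperazine carries a cyclohexyl group. The moving part is C2-N4. The step is a turn around the carbon-nitrogen bond of a tertiary amide. I need one source for every figure ahead. The origin of both geometries and energies is a neural network potential, OrbMol v2.

The forecaster began at the axis and reasoned that turning it broke the donation of the nitrogen lone pair into the carbonyl, a loss that set almost the whole barrier. C1 and C3 looked like nearly identical ring methylenes, so the forecaster treated the motion as a swap of alike groups and placed the end states almost level, with a tiny positive gap from the distant asymmetry at the cyclopropane. With nothing around the molecule to stabilise its polar form, the barrier was judged ordinary for a dialkyl amide in the gas phase. The cyclopropyl group seemed to donate a little into the carbonyl and lower the barrier slightly, while its compact size offered little crowding to relieve at the top. The second ring nitrogen, pulling electrons through the sigma bonds, was mistakenly taken to raise the barrier slightly, and so the forecaster let these effects roughly cancel, though such a pull makes N4 a poorer donor and tends to lower the barrier. At the saddle, the forecaster pictured the nitrogen turning pyramidal and the axis stretching almost to a single bond.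

Now I open the calculation. Energies are gas-phase electronic energy, measured from the starting minimum. I read a barrier of 18.4 kcal/mol. The barrier rests on one initial conformer. On the barrier the forecaster offered 15.5 kcal/mol, which is 2.9 kcal/mol too low. Going back, I find a return barrier of 16.9 kcal/mol. The second minimum sits 1.5 kcal/mol above the first. The guess for the end minus the start, 0.2 kcal/mol, ended up 1.3 kcal/mol too low. I check which methylene faces the oxygen. The side of O5 is held by C1 in the starting form and by C3 in the final form.

Next I follow the atoms, starting at the axis. C2-N4 goes from 1.37 Å through 1.44 Å at the top of the barrier to 1.36 Å. For the axis at the transition state the guess was 1.45 Å, 0.01 Å too long. I look at the shape around the nitrogen. At the top of the barrier the total of the bond angles around N4 comes to about 335°; it is 357° in the starting form and 360° in the final form. I track the oxygen against each ring methylene in turn. In the starting form the torsion angle O5-C2-N4-C3 is about -170°, at the top of the barrier 63°, in the final form about 10°. The torsion O5-C2-N4-C1 runs from about -10° in the starting form to -61° at the top of the barrier and to about 180° in the final form. At the top of the barrier C1 and C3 straddle the carbonyl plane and lean toward O5. I finish with the bonds of the carbonyl carbon. At the top of the barrier C2-O5 stands at 1.21 Å; it is 1.22 Å in the starting form and 1.22 Å in the final form. In the starting form C2-C6 is 1.50 Å, at the top of the barrier 1.48 Å, in the final form 1.50 Å.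

I note the scope of this path. Just one of the two paths over the top was computed. My last note concerns the source of these figures. The potential approximates ωB97M-V with def2-TZVPD.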